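`CO/[CH:6]=[CH:4]/[CH:3]=[CH2:9].FC(F)[CH:1]=[O:5]`

Notes to self, structures first. The diene chain runs C6, C4, C3, C9. C6 carries the methoxy group, and C9 is a bare methylene end. In the other partner, C1 is the aldehyde carbon, doubly bonded to O5, and it carries the difluoromethyl group. As drawn: `CO/[CH:6]=[CH:4]/[CH:3]=[CH2:9].FC(F)[CH:1]=[O:5]>>CO[C@H:6]1[CH:4]=[CH:3][CH2:9][C@@H:1](C(F)F)[O:5]1`.

As drawn, from left to right, this step is a hetero-Diels-Alder reaction of a diene with a heterodienophile.

Two bonds form, C9-C1 and C6-O5, closing a six-membered ring. C1-O5 drops to a single bond, and so do C9-C3 and C4-C6, while C3-C4 rises to a double bond.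

The forecaster reasoned that the difluoromethyl group made C1 strongly electrophilic. It expected the methoxy group to push electron density towards C9. The forecaster argued that the fluorinated group would cut the barrier relative to a simple aliphatic aldehyde. On the energy of the whole step, the forecaster reasoned that two pi bonds would give way to two new single bonds. It expected the strong new carbon-oxygen bond to help, and it expected the lost diene conjugation to stand against that. The forecaster concluded that the step would be clearly exothermic.

Now the numbers. Unless something else is named, barriers are counted from the separated molecules and given in electronic energy, in the gas phase, at ωB97M-V/def2-TZVP//B3LYP-D3(BJ)/def2-SVP.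

For the saddle point, the calculation finds a barrier that comes to 12.0 kcal/mol in electronic energy above the separated molecules at ωB97M-V/def2-TZVP//B3LYP-D3(BJ)/def2-SVP in the gas phase.

The blind forecast of 18.0 kcal/mol for the barrier in electronic energy above the separated molecules at ωB97M-V/def2-TZVP//B3LYP-D3(BJ)/def2-SVP in the gas phase lies 6.0 kcal/mol over the calculated value.

Zero-point energy is the vibrational energy that a molecule keeps even in its lowest vibrational state. With that term included, the step shows a barrier that comes to 14.1 kcal/mol in electronic energy with zero-point energy above the separated molecules at ωB97M-V/def2-TZVP//B3LYP-D3(BJ)/def2-SVP in the gas phase.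

On to enthalpy: the barrier, counted from the separated molecules, rises by 1.1 kcal/mol when enthalpy takes the place of electronic energy at B3LYP-D3(BJ)/def2-SVP in the gas phase.

Free energy comes next, and the harmonic treatment gives a barrier that comes to 27.5 kcal/mol in free energy (harmonic, 1 atm) above the separated molecules at ωB97M-V/def2-TZVP//B3LYP-D3(BJ)/def2-SVP in the gas phase.

Treating the low modes after Grimme, I get a barrier that comes to 28.1 kcal/mol in free energy (low modes after Grimme, 1 atm) above the separated molecules at ωB97M-V/def2-TZVP//B3LYP-D3(BJ)/def2-SVP in the gas phase.

Changing the standard state, the harmonic route arrives at a barrier that comes to 25.6 kcal/mol in free energy (harmonic, 1 M) above the separated molecules at ωB97M-V/def2-TZVP//B3LYP-D3(BJ)/def2-SVP in the gas phase.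

The Grimme route on that same state stands at a barrier that comes to 26.3 kcal/mol in free energy (low modes after Grimme, 1 M) above the separated molecules at ωB97M-V/def2-TZVP//B3LYP-D3(BJ)/def2-SVP in the gas phase.

Last, where the step leads. The path ends with a -27.7 kcal/mol reaction energy in electronic energy between the minima at the two ends of the path at B3LYP-D3(BJ)/def2-SVP in the gas phase.

The single points give a -30.5 kcal/mol reaction energy in electronic energy between the minima at the two ends of the path at ωB97M-V/def2-TZVP//B3LYP-D3(BJ)/def2-SVP in the gas phase.

The relaxed partners give a -35.3 kcal/mol reaction energy in electronic energy between the separate, relaxed molecules of the two sides at ωB97M-V/def2-TZVP//B3LYP-D3(BJ)/def2-SVP in the gas phase.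

The blind forecast of -26.0 kcal/mol for the reaction energy in electronic energy between the separate, relaxed molecules of the two sides at ωB97M-V/def2-TZVP//B3LYP-D3(BJ)/def2-SVP in the gas phase lies 9.3 kcal/mol over the calculated value.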